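Start with the bonds to make and break in this reaction: `C[SiH:8](C)[O:9]/[C:6](C(F)(F)F)=[CH:2]\[C:7](C(F)F)=[O:4]>>C[SiH:8](C)[O:4]/[C:7](C(F)F)=[CH:2]\[C:6](C(F)(F)F)=[O:9]`. O4-Si8 forms, O9-Si8 breaks. What is the silicon here? Si8 carries two methyl groups and one hydrogen, and it is tied to the rest of the molecule through O9 alone. Now read the atoms that link the two oxygens: O9 sits on C6, C6 is joined to C2, C2 to C7, and C7 carries O4. That is a chain of five atoms, with silicon on one end of it.

What else has to happen when silicon changes oxygen? Look at the drawn double bonds. In the reactant they are C2-C6 and O4-C7; in the product they are C7-C2 and C6-O9. So C7-C2 rises to a double bond, C6-O9 rises to a double bond, O4-C7 drops to a single bond and C2-C6 drops to a single bond. You now have six bonds that change in the same step: one forms, one breaks, two gain order and two lose it.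

Which way round is the double bond drawn? The reactant has O9 and C7 on the same side of C2-C6. The product has O4 and C6 on the same side of C7-C2.

What tells the two ends apart? C6 bears the trifluoromethyl group and C7 the difluoromethyl group. So the two sides of the arrow are different molecules: in the reactant the silicon stands on the oxygen at the trifluoromethyl end, in the product on the oxygen at the difluoromethyl end.

No structure was relaxed in a solvent: each number there rests on single points at the gas-phase geometries and is set against the gas phase; energies are electronic, at B3LYP-D3(BJ)/def2-SVP, the barrier counted from the minimum at the reactant end of the path; 0.5 kcal/mol or less counts as about the same. For the passage of silicon from O9 to O4, the calculation gives a barrier of 10.9 kcal/mol in the gas phase. Acetonitrile lowers the barrier by 0.3 kcal/mol in the conductor-like model and lowers it by 0.5 kcal/mol in SMD: both count as about the same as in the gas phase. Toluene lowers the barrier by 0.1 kcal/mol in the conductor-like model and leaves it unchanged to the tenth of a kcal/mol in SMD: both count as about the same as in the gas phase. Between the two solvents in the conductor-like model the barrier differs by 0.2 kcal/mol, which counts as about the same. The charges are IAO charges. The labelled atoms are the silicon Si8, the oxygens O4 and O9, and the carbons C2, C6 and C7; at them O4-Si8 forms, O9-Si8 breaks, C7-C2 and C6-O9 rise to double bonds, and O4-C7 and C2-C6 drop to single bonds. At the transition state the labelled atoms bear about as much charge, signs aside, as at the reactant end of the path. Take 100 steps computed alike whose labelled atoms bear about as much charge, signs aside, at the transition state: acetonitrile in the conductor-like model lowers the barrier in 51 of them, leaves it about the same in 33 and raises it in 16; this step is among the 33 with about the same barrier; in SMD acetonitrile leaves this step's barrier about the same.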